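A: The forecaster thought of one thing on seeing `O=[S@@:8]1[CH2:4][CH:7]=[CH:3][C@H:9](c2ncco2)[O:2]1>>O=[S:8]=[O:2].c1coc(/[CH:9]=[CH:3]/[CH:7]=[CH2:4])n1`: a ring that should come apart in a single event.

B: Which ring, and which bonds change?

A: S8, C4, C7, C3, C9 and O2 make up a six-membered ring, and C9 bears the oxazolyl ring. C4-S8 and C9-O2 break. C7-C3 drops to a single bond, while C4-C7, C3-C9 and O2-S8 rise to double bonds.

B: What do we call the step?

A: The step drawn here, read from left to right, is a retro-hetero-Diels-Alder loss of sulfur dioxide from a sultine to a diene.

B: How did the forecaster weigh the two breaking bonds?

A: The forecaster reasoned that the carbon-sulfur bond was long and weak from the start, and that it should stretch a long way before much energy was spent. It thought the carbon-oxygen bond was short and strong. The forecaster argued that the oxazolyl ring should still ease that departure by conjugation. The carbon-sulfur bond was expected to end up stretched further in absolute terms than the carbon-oxygen bond.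

B: And where on the path should the saddle point lie?

A: The forecaster reasoned that the new bonds should give little driving force until both ring bonds were largely gone. It expected the loss of sulfur dioxide to be only mildly exothermic. The saddle point should therefore sit near the middle of the path.

B: What about the height of the climb?

A: The forecaster assumed that rings of this type should open on moderate heating. It expected the heterocycle on C9 to lower the barrier somewhat compared with an unsubstituted ring.

B: Then to the calculation. Start with the carbon-sulfur bond.

A: The optimised structures have C4-S8 at 1.85 Å at the reactant end of the path, then C4-S8 at 2.13 Å at the transition state. The forecast of 2.45 Å for C4-S8 came out 0.32 Å too long.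

B: Now the carbon-oxygen bond.

A: Here the calculation has C9-O2 at 1.43 Å at the reactant end of the path, then C9-O2 at 1.94 Å at the transition state. The forecast of 2.05 Å for C9-O2 came out 0.11 Å too long, which counts as a hit. The guess that the carbon-sulfur bond would stretch further did not hold: it remains the longer bond, but C9-O2 lengthens more.

B: What do the bond orders say about the two?

A: By bond order is meant the Wiberg bond order in the IAO basis, by charge the IAO charge, at B3LYP-D3(BJ)/def2-SVP. The saddle point carries a C4-S8 bond order of 0.52 at the transition state and a C9-O2 bond order of 0.42.

B: And the other ring bonds?

A: The carbon chain shows a C4-C7 bond order of 1.27, a C3-C9 bond order of 1.29 and a C7-C3 bond order of 1.56. Sulfur and its ring oxygen share an O2-S8 bond order of 1.03.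

B: What happens to the charge on that oxygen?

A: The calculation puts a charge of -0.56 e on O2 at the reactant end of the path and a charge of -0.69 e on O2 at the transition state.

B: How far have the two breaking bonds come?

A: In the computed structure, C4-S8 stands at 41% of its change in bond order, while C9-O2 stands at 57% of its change in bond order. On average the two breaking bonds stand at 49% of their change in bond order, with a synchronicity of 0.84 at the transition state. The blind forecast that the transition state would be central holds: the saddle point is central. C9-O2 is further along than C4-S8 at the transition state.

B: Now the energy. What is the convention?

A: The level is ωB97M-V/def2-TZVP//B3LYP-D3(BJ)/def2-SVP in the gas phase and the energies are given in electronic energy, unless something else is named; a barrier is counted from the reactant at its lowest located minimum.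

B: What does the medium do?

A: Going from the gas phase to the SMD (solvation model based on density) continuum model of acetonitrile at B3LYP-D3(BJ)/def2-SVP, in electronic energy, moves the barrier, counted from the reactant at its lowest located minimum, by 0.4 kcal/mol, which counts as about the same. Going from the gas phase to the SMD (solvation model based on density) continuum model of toluene at B3LYP-D3(BJ)/def2-SVP, in electronic energy, moves the barrier, counted from the reactant at its lowest located minimum, by 0.3 kcal/mol, which counts as about the same.

B: And how high is the barrier across the functionals?

A: With the saddle point and the minima on both sides kept as optimised at B3LYP-D3(BJ)/def2-SVP, the barrier in electronic energy above the reactant at its lowest located minimum in the gas phase comes to 14.5 kcal/mol at B3LYP-D3(BJ)/def2-SVP, 21.6 kcal/mol at M06-2X/6-311+G(d,p), 23.0 kcal/mol at M06-2X/6-31G(d), 13.7 kcal/mol at PBE0-D3(BJ)/def2-TZVP and 19.4 kcal/mol at ωB97M-V/def2-TZVP. The blind forecast of 27.0 kcal/mol for the barrier in electronic energy above the reactant at its lowest located minimum at ωB97M-V/def2-TZVP//B3LYP-D3(BJ)/def2-SVP in the gas phase came out 7.6 kcal/mol too high.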